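`Br[c:3]1o[cH:5][cH:6][cH:8]1.COC(=O)[C:2](Cl)=[CH2:1]`

Six atoms carry every change in this step, and at the saddle point they close into a ring: C1, C2, C3, C8, C6 and C5. Before any energy is quoted, what has to be known about them? The furan `Br[c:3]1o[cH:5][cH:6][cH:8]1` bears its bromine on C3 and holds C3, C8, C6 and C5 in its five-membered ring. The alkene `COC(=O)[C:2](Cl)=[CH2:1]` carries chlorine and the ester group on C2, while C1 is a plain methylene end. In the product `COC(=O)[C@:2]1(Cl)[C@@:3]2(Br)O[C@H:5]([CH:6]=[CH:8]2)[CH2:1]1` C3-C2 forms and C5-C1 forms. C3-C8 drops to a single bond, C6-C5 drops to a single bond, C2-C1 drops to a single bond, and C8-C6 rises to a double bond. The approach is endo, with the ester carbonyl s-cis to the C2-C1 double bond.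

A barrier is a barrier at some level. Which level found the geometries, and from where is the climb counted? The convention has to come before anything else: what follows is electronic energy at B3LYP-D3(BJ)/def2-SVP in the gas phase wherever nothing else is named, with each barrier counted from the separated molecules. On its own geometries the calculation finds a barrier in electronic energy above the separated molecules at B3LYP-D3(BJ)/def2-SVP in the gas phase that comes to 12.3 kcal/mol.

What do the other levels give as single points on those same optimised structures? The related level without the correction term and with another basis set yields a barrier in electronic energy above the separated molecules at B3LYP/6-31G(d)//B3LYP-D3(BJ)/def2-SVP in the gas phase that comes to 23.0 kcal/mol. With the triple-zeta basis set comes a barrier in electronic energy above the separated molecules at B3LYP-D3(BJ)/def2-TZVP//B3LYP-D3(BJ)/def2-SVP in the gas phase that comes to 16.2 kcal/mol. The next functional returns a barrier in electronic energy above the separated molecules at PBE0-D3(BJ)/def2-SVP//B3LYP-D3(BJ)/def2-SVP in the gas phase that comes to 9.5 kcal/mol. The last in the series has a barrier in electronic energy above the separated molecules at ωB97X-D/def2-SVP//B3LYP-D3(BJ)/def2-SVP in the gas phase that comes to 16.8 kcal/mol.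

How does the energy of the product side stand against the two separate molecules? At the geometry's own level the answer is a reaction energy of -10.4 kcal/mol in electronic energy between the separate, relaxed molecules of the two sides at B3LYP-D3(BJ)/def2-SVP in the gas phase. Then come a reaction energy of -0.8 kcal/mol in electronic energy between the separate, relaxed molecules of the two sides at B3LYP/6-31G(d)//B3LYP-D3(BJ)/def2-SVP in the gas phase and a reaction energy of -5.2 kcal/mol in electronic energy between the separate, relaxed molecules of the two sides at B3LYP-D3(BJ)/def2-TZVP//B3LYP-D3(BJ)/def2-SVP in the gas phase. The remaining two levels give a reaction energy of -18.4 kcal/mol in electronic energy between the separate, relaxed molecules of the two sides at PBE0-D3(BJ)/def2-SVP//B3LYP-D3(BJ)/def2-SVP in the gas phase and a reaction energy of -14.3 kcal/mol in electronic energy between the separate, relaxed molecules of the two sides at ωB97X-D/def2-SVP//B3LYP-D3(BJ)/def2-SVP in the gas phase.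

Which way, and by how much, does each level differ from the geometry's own in the barrier? In the same order: going from B3LYP-D3(BJ)/def2-SVP to B3LYP/6-31G(d)//B3LYP-D3(BJ)/def2-SVP, in electronic energy in the gas phase, raises the barrier, counted from the separated molecules, by 10.6 kcal/mol. Going from B3LYP-D3(BJ)/def2-SVP to B3LYP-D3(BJ)/def2-TZVP//B3LYP-D3(BJ)/def2-SVP, in electronic energy in the gas phase, raises the barrier, counted from the separated molecules, by 3.9 kcal/mol. Going from B3LYP-D3(BJ)/def2-SVP to PBE0-D3(BJ)/def2-SVP//B3LYP-D3(BJ)/def2-SVP, in electronic energy in the gas phase, lowers the barrier, counted from the separated molecules, by 2.8 kcal/mol. Going from B3LYP-D3(BJ)/def2-SVP to ωB97X-D/def2-SVP//B3LYP-D3(BJ)/def2-SVP, in electronic energy in the gas phase, raises the barrier, counted from the separated molecules, by 4.4 kcal/mol. Outside that comparison, ωB97M-V/def2-TZVP, which benchmarks usually find more accurate, gives this step a barrier of 18.0 kcal/mol and a reaction energy of -15.0 kcal/mol on the same geometries.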